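Problem: an ether and formamide react as `C[O:7][CH:9](C)[CH3:5].N[CH:4]=[O:1]>>C[CH:9]=[CH2:5].C[O:7][CH:4](N)[OH:1]`. How high is the barrier, and what are the lengths of the four forming and breaking bonds at the transition state? Give the answer in the following convention. The RGD1 data set gives the saddle point and the energies: electronic energies at B3LYP-D3/TZVP in the gas phase, each side as the set optimised it, each molecule on its own. Ours, on the set's geometries, are the bond orders (Wiberg, IAO basis) and the IAO charges, at B3LYP-D3(BJ)/def2-SVP. The set assigned the saddle point to this reaction with a trained classifier, and it reports no path followed from it at a DFT level.

Solution: read the drawn structures side by side. In the reactant ether, O7 is bonded to C9, and the neighbouring carbon C5 carries H5. In formamide, C4 is double bonded to O1. In the products, propene holds C9 and C5, while O7 and H5 sit on the former formamide. So C9-O7 breaks and C5-H5 breaks; O7-C4 forms and H5-O1 forms. C9-C5 rises to a double bond, and C4-O1 drops to a single bond. The reacting atoms O7, C9, C5, H5, O1 and C4 form a ring of six atoms at the transition state.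

How long are the four bonds in that ring? The optimised saddle point has O7-C4 at 1.92 Å and H5-O1 at 1.24 Å and C5-H5 at 1.38 Å and C9-O7 at 2.06 Å at the transition state.

How far have these bonds changed as a group? By the bond orders, the four forming and breaking bonds have made 52% of their change in bond order on average, and the saddle point is central.

How evenly is the change shared among them? The calculation finds a synchronicity of 0.91 at the transition state.

How high is the climb? The computed result is a 58.4 kcal/mol barrier above the separate reactants.

What does the balance between the two sides look like? The energies give a reaction energy that comes to 21.6 kcal/mol.

And the way back? For the reverse reaction there is a 36.8 kcal/mol reverse barrier above the separate products.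

The answer: a barrier of 58.4 kcal/mol above the separate reactants at B3LYP-D3/TZVP; O7-C4 at 1.92 Å and H5-O1 at 1.24 Å and C5-H5 at 1.38 Å and C9-O7 at 2.06 Å at the transition state.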